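`c1ccc(CC[C:8]#[CH:4])cc1.C[S:9][OH:2]`

C4-H2, C8-S9 and O2-H2 are the bonds to be made and broken in this reaction: `c1ccc(CC[C:8]#[CH:4])cc1.C[S:9][OH:2]>>C[S@:9]([C:8](CCc1ccccc1)=[CH2:4])=[O:2]`. As drawn, from left to right, this step is a syn addition of a sulfenic acid to an alkyne over five centres, giving the vinyl sulfoxide.

What do you have on the left? One molecule is a terminal alkyne: C4 is its end carbon, bearing one hydrogen, and C8 is the inner alkyne carbon, the one at the chain that leads to the phenyl group. The other molecule is a sulfenic acid with a methyl group on sulfur: its hydrogen H2 is bonded to O2, with O2 bonded to S9.

And on the right? You have one molecule, the vinyl sulfoxide. O2-H2 is gone, and C4-H2 is a new bond, giving C4 a methylene end with two hydrogens. Where does the sulfur go? C8-S9 is the new bond, placing sulfur on the inner carbon, and C4 carries no sulfur. C4-C8 is drawn as a triple bond in the alkyne and as a double bond in the product. What about the oxygen? O2 has no hydrogen in the product, and its link to S9 is drawn single in the acid and double in the sulfoxide. S9 is drawn as a stereocentre in the product, with one configuration given.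

Each reaction energy is the difference between the separate, relaxed molecules of the two sides: what the product side has, less what the reactant side has; everything here is at B3LYP-D3(BJ)/def2-SVP in the gas phase, the geometries and harmonic frequencies too; in this class two molecules become one; 298.15 K, every species an ideal gas at 1 atm. This step's reaction energy: -27.3 kcal/mol in electronic energy, -12.1 kcal/mol in free energy; the correction is +15.2 kcal/mol. The entropy term alone comes to +13.2 kcal/mol: the product is one molecule where two moved and turned freely, and that motion is now vibration; the rest of the correction, +2.0 kcal/mol, is zero-point energy and thermal enthalpy. Leaving the class aside and counting all 22,021 computed steps in which two molecules become one, none larger than 28 non-hydrogen atoms, the middle one of the corrections is +18.1 kcal/mol; four in five stay between +16.1 kcal/mol and +19.7 kcal/mol; for a step whose class is not counted, that gives: electronic reaction energy plus 18.1 kcal/mol, margin 2.0 kcal/mol. The margin is too narrow for some kinds of joining, though, whose correction is only about 15 kcal/mol. The 289 steps counted for this class have their median correction at +15.2 kcal/mol, and four in five of the corrections lie between +14.0 kcal/mol and +16.5 kcal/mol; the step told here stands inside that range. The reaction energy in free energy of a further step of this class is estimated by its electronic reaction energy plus 15.2 kcal/mol, the margin being 1.3 kcal/mol, that range's farthest reach from its median; the margins told here describe the correction's spread, not the reaction energy's accuracy. The coarser rule, worked on this step, gives -9.2 kcal/mol where the calculation has -12.1 kcal/mol: 2.9 kcal/mol apart, outside the coarser rule's margin of 2.0 kcal/mol. With the class's median, -27.3 kcal/mol plus 15.2 kcal/mol, the estimate for this step, -12.1 kcal/mol, meets the computed value to the tenth; here the class's rule comes nearer.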